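In `O=C1C=CC(=O)N1C[CH:8]=[CH2:6].FC(F)(F)[C:3](=[O:7])[O:9][OH:5]>>O=C1C=CC(=O)N1C[C@H:8]1[CH2:6][O:5]1.FC(F)(F)[C:3]([OH:7])=[O:9]`, the bonds C6-O5, C8-O5 and H5-O7 have to form, and the bonds O5-H5 and O5-O9 have to break. The step drawn here, read from left to right, is an epoxidation of an alkene by a peracid (the Prilezhaev reaction). Atom O5 leaves the peroxy chain of `[O:7]=[C:3]([O:9][OH:5])C(F)(F)F` and ends up bonded to both alkene carbons of `[CH2:6]=[CH:8]CN1C(=O)C=CC1=O`, while H5 passes from O5 to O7. On the carbon side, C6-C8 drops to a single bond. On the acid side, C3-O7 drops to a single bond and O9-C3 rises to a double bond.

How high is the saddle point of this step? What becomes of that height when the kind of energy changes, and from which point is it counted?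

What follows is electronic energy at ωB97M-V/def2-TZVP on geometries from B3LYP-D3(BJ)/def2-SVP in the gas phase, with each barrier counted from the separated molecules, wherever nothing else is named. On that footing the calculation finds a barrier of 19.0 kcal/mol above the separated molecules, in electronic energy at ωB97M-V/def2-TZVP//B3LYP-D3(BJ)/def2-SVP in the gas phase. Zero-point energy brings a barrier of 19.1 kcal/mol above the separated molecules, in electronic energy with zero-point energy at ωB97M-V/def2-TZVP//B3LYP-D3(BJ)/def2-SVP in the gas phase. Enthalpy yields a barrier of 19.0 kcal/mol above the separated molecules, in enthalpy at ωB97M-V/def2-TZVP//B3LYP-D3(BJ)/def2-SVP in the gas phase. Free energy takes the next place, with a barrier of 31.8 kcal/mol above the separated molecules, in free energy (harmonic, 1 atm) at ωB97M-V/def2-TZVP//B3LYP-D3(BJ)/def2-SVP in the gas phase.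

The treatment of low modes after Grimme places the entropy of each vibration between that of a harmonic oscillator and that of a free rotor, the softer the vibration the closer to the rotor, while zero-point energy and enthalpy stay harmonic. That treatment yields a barrier of 33.1 kcal/mol above the separated molecules, in free energy (low modes after Grimme, 1 atm) at ωB97M-V/def2-TZVP//B3LYP-D3(BJ)/def2-SVP in the gas phase. A change of standard state gives a barrier of 29.9 kcal/mol above the separated molecules, in free energy (harmonic, 1 M) at ωB97M-V/def2-TZVP//B3LYP-D3(BJ)/def2-SVP in the gas phase. With the low modes handled as just described, the same change gives a barrier of 31.2 kcal/mol above the separated molecules, in free energy (low modes after Grimme, 1 M) at ωB97M-V/def2-TZVP//B3LYP-D3(BJ)/def2-SVP in the gas phase.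

From where is the barrier counted? Up to here every barrier has started from the separated molecules. The two partners also form a complex at the reactant end of the path, and from that minimum the calculation gives a barrier of 26.6 kcal/mol above the complex of the two partners, in electronic energy at ωB97M-V/def2-TZVP//B3LYP-D3(BJ)/def2-SVP in the gas phase. Beside it stands a barrier of 26.6 kcal/mol above the complex of the two partners, in free energy (harmonic, 1 M) at ωB97M-V/def2-TZVP//B3LYP-D3(BJ)/def2-SVP in the gas phase.

How far apart do the two zeros lie? Counted from the complex of the two partners the barrier in electronic energy at B3LYP-D3(BJ)/def2-SVP in the gas phase is 11.2 kcal/mol higher than counted from the separated molecules. Keep basis-set superposition in mind: with a double-zeta basis, partners that sit close use each other's basis functions, so the complex and the saddle point both come out a few kcal/mol too low relative to the separated molecules.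

Where does the step lead? The step carries a reaction energy that comes to -59.7 kcal/mol between the minima at the two ends of the path, in electronic energy at ωB97M-V/def2-TZVP//B3LYP-D3(BJ)/def2-SVP in the gas phase. The calculation also yields a reaction energy that comes to -60.5 kcal/mol between the minima at the two ends of the path, in electronic energy at B3LYP-D3(BJ)/def2-SVP in the gas phase.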